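`CC(=O)O[C:8]1=[CH:7][CH2:3]O[CH2:5]1>>CC(=O)O[c:8]1[cH:7][cH:3]o[cH:5]1.[H][H]`

`Clc1ccccc1[C:8]1=[CH:7][CH2:3]O[CH2:5]1>>Clc1ccccc1-[c:8]1[cH:7][cH:3]o[cH:5]1.[H][H]`

The two reactions drawn here belong to one class: read from left to right, each is a loss of dihydrogen from a five-membered ring (a 1,4-elimination across the ring).

In both reactions the ring is the same dihydrofuran: C3, C7, C8, C5 and one ring oxygen, with the oxygen bonded to C3 and to C5 and a double bond between C7 and C8. C3 and C5 are the two methylene carbons on either side of the oxygen. C3 carries H3 and C5 carries H5, the two hydrogens that leave. In the acetoxy member and in the 2-chlorophenyl member alike, the C3-H3 bond breaks, the C5-H5 bond breaks, and a new H3-H5 bond forms. The ring stays closed. C7-C8 drops to a single bond, while C3-C7 and C8-C5 each rise to a double bond. The one group that is changed stands on C8. In the acetoxy member, C8 is bonded to the oxygen of the acetoxy group; in the 2-chlorophenyl member, it is bonded to a benzene ring with chlorine on the carbon next to the point of attachment. C8 bears no hydrogen. It is bonded directly to C5, which gives up H5, and C7 stands between it and C3. The products are dihydrogen and a furan that still carries its group on C8.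

No lower barrier is named where the two lie within 1.0 kcal/mol; either member's barrier starts from the reactant at its lowest located minimum; the numbers compared are electronic energies at B3LYP-D3(BJ)/def2-SVP; both media use one set of geometries, optimised in the gas phase.

In the gas phase one finds a barrier of 52.8 kcal/mol for the acetoxy member and of 50.4 kcal/mol for the 2-chlorophenyl member; the gap is 2.4 kcal/mol, and the lower barrier is the 2-chlorophenyl member's.

The acetoxy member's barrier stands at 53.0 kcal/mol and the 2-chlorophenyl member's at 50.7 kcal/mol in a conductor-like polarizable continuum model of acetonitrile; the gap is 2.3 kcal/mol, and the lower barrier is the 2-chlorophenyl member's.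

The acetoxy member's barrier moves by +0.2 kcal/mol from the gas phase to the conductor-like model of acetonitrile, the 2-chlorophenyl member's by +0.3 kcal/mol: the gap (the 2-chlorophenyl member's barrier less the acetoxy member's) goes from -2.4 kcal/mol to -2.3 kcal/mol and so moves by 0.1 kcal/mol.

For the 245 pairs counted in this class, which 213 reactions make up, the same change of medium moves a barrier by 0.5 kcal/mol in the median and a pair's gap by 0.1 kcal/mol, sizes without sign; eight of ten gaps move by 0.2 kcal/mol or less; 72 of the pairs have a gap that is called in the gas phase: in the conductor-like model of acetonitrile the order is kept in 64 of these, turned round in none and too close to call in 8; this pair is one of those counted.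

With a further pair of the class in view, the gap in the conductor-like model of acetonitrile is usually found within 0.2 kcal/mol of the gap in the gas phase; the barriers themselves move at least twice as far: 0.5 kcal/mol in the median against 0.1 kcal/mol; these numbers are on the change of medium alone, not on how true the continuum model is.

Worked on this pair: a move of 0.1 kcal/mol, within the allowance of 0.2 kcal/mol; the 2-chlorophenyl member has the lower barrier in the gas phase and in the conductor-like model of acetonitrile alike: the order holds.

How often such an estimate holds was counted on some computed cases of the class; for further cases it may hold less often.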